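How high is the barrier of this step, and how near can someone come who only reads the structures?

Start with what the forecaster could see: the structures, and which bonds change. It could see no number of the calculation, neither an energy nor a length. Here is what lay in front of it: `c1(F)cccc(F)c1-c1nc2[c:7]([Cl:8])cccc2n1Cc1c(cccc1F)F.C[S-:4]>>c1cc[c:7]([S:4]C)c2nc(-c3c(cccc3F)F)n(c12)Cc1c(cccc1F)F.[Cl-:8]`.

The step is an attack of an anionic nucleophile on a halogen-bearing aromatic carbon.

Read the drawing slowly. C7 is a carbon of the six-membered ring of the fused bicycle, and it carries Cl8. The methanethiolate has its negative charge on S4. C7-S4 forms and C7-Cl8 breaks.

Now follow the forecaster's reasoning toward a barrier. The forecaster reasoned that the ring had no nitro group or the like. It argued that only the fused imidazole and the two difluorophenyl groups would pull on the ring, so negative charge there should be poorly stabilised. The forecaster thought the thiolate would be an unaggressive attacker because its charge would sit on the large sulfur. The forecaster reasoned that the small anion would be strongly bound against the hydrogens of the fluorinated groups. It expected part of that binding to be given up at the ring carbon, and that loss should add to the barrier. Against all this, the forecaster expected the extended framework to spread the charge at the transition state. The forecaster concluded that these effects would balance into one figure for the barrier.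

The lengths came next. The forecaster pictured both bonds as partial at a tetrahedral-like carbon. It expected C7-Cl8 to be stretched from its normal length, and it expected C7-S4 to be long compared with the finished bond.

Now to the calculation.

OrbMol v2 (a neural network potential) gave both geometries and energies.

Energies are gas-phase electronic energy, counted from the complex of the two partners, unless noted.

The attack of S4 on C7 comes with a 31.6 kcal/mol barrier. The blind guess of 25.0 kcal/mol for the barrier came out 6.6 kcal/mol too low. One initial conformer underlies the barrier.

The same step carries a reaction energy that comes to -20.6 kcal/mol from the first minimum to the last, where the products lie together as one complex.

What do the two changing bonds look like at the transition state? GFN2-xTB gave both the charges and the Wiberg bond orders. The calculation shows C7-S4 with a bond order of 0.39 in the transition structure, beside C7-Cl8 with a bond order of 0.92.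

Take the new bond in lengths. The product shows a C7-S4 distance of 1.77 Å at the product end, and the saddle point shows a C7-S4 distance of 2.35 Å at the saddle point. The forecast of 2.22 Å for C7-S4 lay 0.13 Å too short.

Then the bond to chlorine. The optimised structures have C7-Cl8 of length 1.74 Å at the reactant end, and beside it a C7-Cl8 distance of 1.79 Å in the transition structure. The guess of 2.10 Å for C7-Cl8 was 0.31 Å too long. The potential was fitted to ωB97M-V with def2-TZVPD. To agree with DFT on steps of this kind, the energy of the saddle point was lowered by three tenths of a kcal/mol.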